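Let us begin with what you can read off the two drawings. One partner is `[H]/[N:4]=[N:2]/[CH3:1]`: a methyl group, whose carbon is C1, sits on N2, and N2 is doubly bonded to N4, which carries one hydrogen. The other partner is `[H]/[N:8]=[N:5]\OC`: a methoxy group sits on N5 through its oxygen, and N5 is doubly bonded to N8, again a nitrogen with one hydrogen. The product is `[CH2:1]=[N:2][NH:4][N:5]([NH2:8])OC`. Which bonds must change to get there? H1, one of the methyl hydrogens, leaves its carbon, so C1-H1 breaks. It ends up on the other partner, so N8-H1 forms. The two molecules are joined through nitrogen, so N5-N4 forms. Around these, C1-N2 rises to a double bond, N2-N4 drops to a single bond, and N5-N8 drops to a single bond. Count the reacting atoms and you find C1, H1, N8, N5, N4 and N2, a ring of six at the transition state.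

What would one expect from the drawings alone? The forecaster reasoned that a closed array of six atoms should pass through a single saddle point with no intermediate, so the bonds would change in one stage. The forecaster thought that the methoxy group feeds a lone pair into the double bond of its partner and should make it a poorer acceptor, which would raise the barrier. The forecaster mistakenly judged the methyl hydrogen to be unactivated (the methyl group is in fact in an allylic-type position, next to the nitrogen-nitrogen double bond), and it reasoned that the new carbon-nitrogen double bond next to a nitrogen lone pair should lend some driving force. On the sequence, the forecaster argued that the link between the two nitrogen ends would develop first and that the hydrogen would migrate afterwards. The saddle point was expected to lie centrally.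

Now follow the path itself. Two conventions before any number: what follows is electronic energy at B3LYP-D3(BJ)/def2-SVP in the gas phase wherever nothing else is named, with each barrier counted from the complex of the two partners; and the bond orders are of Wiberg's kind, in the IAO basis. Where does the top of the path lie, and where does H1 stand there? In the calculation, 28% into the stretch of the path in which the bonds change, the electronic energy at B3LYP-D3(BJ)/def2-SVP in the gas phase stands at 43.2 kcal/mol above the complex of the two partners; N8-H1 is 1.11 Å long (bond order 0.67), N5-N4 is 2.37 Å long (0.25), C1-H1 is 1.65 Å long (0.20). The climb comes out as a barrier of 43.2 kcal/mol in electronic energy above the complex of the two partners at B3LYP-D3(BJ)/def2-SVP in the gas phase. A second level on the same geometry gives a barrier of 51.2 kcal/mol in electronic energy above the complex of the two partners at ωB97M-V/def2-TZVP//B3LYP-D3(BJ)/def2-SVP in the gas phase. As to the height, the blind forecast of 28.0 kcal/mol for the barrier in electronic energy above the complex of the two partners at B3LYP-D3(BJ)/def2-SVP in the gas phase lies 15.2 kcal/mol under the calculated value.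

Look next at the link between the two partners, and go to the product end of the stretch. There, 99% into the stretch of the path in which the bonds change, the electronic energy at B3LYP-D3(BJ)/def2-SVP in the gas phase stands at 30.6 kcal/mol above the complex of the two partners; N8-H1 is 1.01 Å long (bond order 0.91), N5-N4 is 1.56 Å long (0.85), C1-H1 is 2.78 Å long (0.00).

Which of the two events comes first, then? Concerning the sequence, the blind forecast that N5-N4 would change before C1-H1 along the path does not hold: along the path N5-N4 lags behind C1-H1. The forecast that the path would run in one stage holds: along the path the bonds change in one stage. On the place of the saddle point among the bond changes, the forecast that the transition state would be central holds: judged by how far the bond changes have come, the transition state is central.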